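Bonds to make and break in `[CH:9]#[N+:5][CH2-:6].C[C:8](C(F)(F)F)=[CH2:7]>>C[C@:8]1(C(F)(F)F)[CH:9]=[N:5][CH2:6][CH2:7]1`: C9-C8 and C6-C7 form, and none breaks outright. The step drawn here, read from left to right, is a 1,3-dipolar cycloaddition of a nitrile ylide to an alkene. The nitrile ylide is `[CH:9]#[N+:5][CH2-:6]`, a chain of three heavy atoms: C9 carries one hydrogen and a triple bond to N5, N5 carries the formal positive charge, and C6 is a methylene end with the formal negative charge. The alkene is `[CH2:7]=[C:8](C)C(F)(F)F`. Its C7 is a methylene end with two hydrogens, and its C8 carries a methyl group and a trifluoromethyl group. C8-C7 drops to a single bond in the same step. The product `C[C@:8]1(C(F)(F)F)[CH:9]=[N:5][CH2:6][CH2:7]1` is a neutral five-membered ring with a carbon-nitrogen double bond between C9 and N5. C8 is now a quaternary stereocentre, drawn with one configuration, and bears the methyl group, the trifluoromethyl group, C7 and C9.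

Electronic energies in the gas phase, barriers from the separated molecules; both levels on geometries from B3LYP-D3(BJ)/def2-SVP. At B3LYP/def2-SVP this step's barrier is 8.9 kcal/mol, at B3LYP-D3(BJ)/def2-SVP 2.5 kcal/mol: a move by -6.4 kcal/mol. In its class, 105 steps computed alike, the same change comes to -7.1 kcal/mol in the median and to between -8.1 kcal/mol and -6.3 kcal/mol in eight of ten: this step lies inside that span. Take the barrier at B3LYP/def2-SVP of a next step computed alike and add the median of its class; the barrier at B3LYP-D3(BJ)/def2-SVP should lie within 1.0 kcal/mol of that: the sum lay that near in eight of ten or more of the steps counted. Left as it stands, this step's 8.9 kcal/mol at B3LYP/def2-SVP lies 6.4 kcal/mol from its barrier at B3LYP-D3(BJ)/def2-SVP; adding the median gives 1.8 kcal/mol and leaves 0.7 kcal/mol: within the allowance. This step belongs to the 105 steps counted.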